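Which bonds change, and between which atoms, in the step `CC[C:8]1=[CH:6][CH2:9][N:7]=[N:4][C@@H:1]1c1ccccc1>>CC/[C:8]([CH:6]=[CH2:9])=[CH:1]/c1ccccc1.[N:7]#[N:4]`? The step drawn here, read from left to right, is a retro-Diels-Alder loss of dinitrogen from a 3,6-dihydropyridazine to a diene. Two bonds have to be broken, C9-N7 and C1-N4, and these are the two ring bonds that join carbon to nitrogen. Four other bonds change order between atoms that stay bonded: C9-C6 rises to a double bond, C8-C1 rises to a double bond, C6-C8 drops to a single bond, and N4-N7 rises to a triple bond. The reactant is a six-membered ring that runs C1, N4, N7, C9, C6, C8 and back to C1. It holds two double bonds, one between N4 and N7 and one between C6 and C8. C1 is a stereocentre, drawn with a defined configuration, and bears one hydrogen and a phenyl group besides its ring neighbours N4 and C8. C8 bears an ethyl group and carries no hydrogen. C6 bears one hydrogen, and C9 is a methylene carbon with two hydrogens. N4 and N7 carry no substituent: each is bonded within the ring alone. The six ring atoms end up in two molecules. N4 and N7 make up dinitrogen, a molecule of its own, with nothing else on either atom. The four carbons make up an open chain that runs C9, C6, C8, C1, with a double bond at each end and a single bond between them. C1 is no stereocentre any more, and the phenyl group on C1 and the ethyl group on C8 now sit on the C8-C1 double bond, with C9 as the bare methylene end of the chain. Both barriers count from the reactant at its lowest located minimum, at B3LYP-D3(BJ)/def2-SVP in the gas phase, with geometries and harmonic frequencies of that level; in this class one molecule passes through the saddle point. Zero-point energy is what a molecule's vibrations keep at absolute zero; a barrier takes in its change from starting point to saddle point. In electronic energy 10.3 kcal/mol, with zero-point energy 8.3 kcal/mol: this reaction's correction comes to -2.0 kcal/mol. Over 337 counted reactions of the class: a median of -1.8 kcal/mol, -2.0 kcal/mol to -1.6 kcal/mol for four in five. Among these reactions a correction of -1.8 kcal/mol brought the electronic barrier to the one with zero-point energy, within a margin of 0.2 kcal/mol, in at least four cases in five. Here: 10.3 kcal/mol less 1.8 kcal/mol leaves 8.5 kcal/mol, against 8.3 kcal/mol computed: 0.2 kcal/mol apart, inside the margin.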